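The bonds to make and the bonds to give up can all be read off the drawing: `CC(=O)[CH:3]=[N+:6]=[N-:5].C[C:4](CO)=[CH2:2]>>CC(=O)[C@H:3]1[N:6]=[N:5][C@:4](C)(CO)[CH2:2]1`. The step drawn here, read from left to right, is a 1,3-dipolar cycloaddition of a diazo compound to an alkene. Two bonds have to be made: C3-C2 forms, and N5-C4 forms. Nothing is marked to break outright. C3-N6 drops to a single bond, and C2-C4 drops to a single bond. Between N6 and N5 the drawing has a double bond on both sides of the arrow.

On the left stands diazoacetone, `CC(=O)[CH:3]=[N+:6]=[N-:5]`, with its reacting chain of three atoms: C3, N6 and N5. C3 carries one hydrogen and an acetyl group. N6 carries the formal positive charge, and the terminal atom N5 carries the formal negative charge. Its partner is methallyl alcohol, `[CH2:2]=[C:4](C)CO`. C2 is the bare methylene end of its alkene. C4, the inner alkene carbon, carries a methyl group and a hydroxymethyl group and has no hydrogen. The labels fix which way round the two molecules join: the terminal nitrogen goes onto the carbon with the two groups, and the diazo carbon goes onto the methylene end.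

What comes out is `CC(=O)[C@@H:3]1[CH2:2][C@@:4](C)(CO)[N:5]=[N:6]1`, a five-membered ring with a nitrogen-nitrogen double bond and no formal charges. C3 and C4 are both stereocentres as drawn, and C4 now has four bonds to atoms other than hydrogen. The acetyl group and the hydroxyl group stand outside the bonds that change. In the calculated transition state, the reacting atoms form a ring of five atoms, and the acetyl group's carbonyl is s-trans to the reacting C3-N6 double bond.

Geometries from B3LYP-D3(BJ)/def2-SVP; on them electronic energies in the gas phase, barriers from the separated molecules. 15.5 kcal/mol at B3LYP-D3(BJ)/def2-SVP, 18.2 kcal/mol at B3LYP-D3(BJ)/def2-TZVP: this step's barrier moves by +2.7 kcal/mol between the two. That move has a median of +2.9 kcal/mol in its class (633 steps computed alike) and runs from +2.1 kcal/mol to +4.3 kcal/mol in eight of ten: this step lies inside that span. The barrier at B3LYP-D3(BJ)/def2-SVP with the class's median added came within 1.4 kcal/mol of the barrier at B3LYP-D3(BJ)/def2-TZVP in eight of ten or more of these steps: allow for as much on a next step of the class. This step's own sum, 18.4 kcal/mol, misses its barrier at B3LYP-D3(BJ)/def2-TZVP by 0.2 kcal/mol: within the allowance.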